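Which bonds have to be made and which broken, and between which named atoms, in `COCN=[C:9]=[N:6]COC.C[C:3](=[O:8])[OH:1]>>COC/N=[C:9](/[NH:6]COC)[O:8][C:3](C)=[O:1]`? As drawn, from left to right, this step is an addition of a carboxylic acid to a carbodiimide over a ring of six, giving the O-acylisourea. You make two, N6-H1 and C9-O8, and you break one, O1-H1. What stands on the left? One molecule is a carbodiimide: C9 sits in the middle, with a double bond to N6 and a double bond to another, unlabelled nitrogen, and each nitrogen carries a methoxymethyl group. The other is acetic acid: C3 carries a methyl group, a double bond to O8 and a single bond to O1, and O1 holds H1. And on the right? You find one molecule, with the two halves joined through C9-O8. H1 passes from O1 to N6. N6-C9 drops to a single bond, and N6 now bears the former H1, its methoxymethyl group and C9. O8-C3 drops to a single bond, and C3-O1 rises to a double bond, which leaves O1 as the carbonyl oxygen of an acetyl group on O8. What sits at C9 in the product? Three neighbours: O8, N6 and, by a double bond, the unlabelled nitrogen.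

A reaction energy is the difference between the separate, relaxed molecules of the two sides; one set of geometries, optimised at B3LYP-D3(BJ)/def2-SVP, serves both levels; the energies are electronic, in the gas phase. This step's reaction energy is -23.4 kcal/mol at B3LYP-D3(BJ)/def2-SVP and -15.8 kcal/mol at B3LYP-D3(BJ)/def2-TZVP, a shift of +7.6 kcal/mol. Over 49 counted steps of this class, the shift has its median at +6.5 kcal/mol; +6.1 kcal/mol to +7.3 kcal/mol holds eight of ten; this step, one of those counted, lies over that span. On a further step of the class, the reaction energy at B3LYP-D3(BJ)/def2-TZVP is estimated as the one at B3LYP-D3(BJ)/def2-SVP plus 6.5 kcal/mol, allowing 0.8 kcal/mol (how far the span above reaches from its median); that margin is on the change of level alone. For this step the rule yields -23.4 kcal/mol plus 6.5 kcal/mol, that is -16.9 kcal/mol, against -15.8 kcal/mol at B3LYP-D3(BJ)/def2-TZVP; the difference, 1.1 kcal/mol, is outside the margin.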